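`CCCC[C@@:6]1([F:9])[N:1]=[N:2]1`

Student: Which bonds change in this step, and what stands on each side of it?

Tutor: The fluorine F9 and a straight butyl chain sit on C6, the carbon drawn in a ring with N1 and N2: `CCCC[C@@:6]1([F:9])[N:1]=[N:2]1>>CCCC[C:6][F:9].[N:1]#[N:2]`.

The step drawn here, read from left to right, is a loss of dinitrogen from a diazirine to a carbene.

The left side holds one molecule, and its three-membered ring is closed by a double bond between the two nitrogen atoms. The right side holds two molecules. One of them is dinitrogen, `[N:1]#[N:2]`, made up of N1 and N2 alone. In this molecule N1-N2 rises to a triple bond. The other is the carbene `CCCC[C:6][F:9]`, which keeps the fluorine and the butyl chain on C6. C6-N1 breaks, and C6-N2 breaks in the same step. C6 has two bonds on the product side, where it had four on the reactant side. No new bond joins two atoms that were apart in the reactant. All three species are neutral as drawn.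

Both reaction energies are taken between the separate, relaxed molecules of the two sides, the reactant side's energy being taken off the product side's; in this class one molecule becomes two; everything here is at B3LYP-D3(BJ)/def2-SVP in the gas phase, the geometries and harmonic frequencies too. The electronic reaction energy of this step, 14.0 kcal/mol, becomes 9.6 kcal/mol with zero-point energy: the correction amounts to -4.4 kcal/mol. Every vibration keeps some energy even at absolute zero, its zero-point energy; where one molecule splits, some of its vibrations turn into translation and rotation of the two parts, which takes from the product side's zero-point energy. For the 8,144 computed steps of whatever class in which one molecule becomes two, the largest with 24 non-hydrogen atoms, around a median of -3.8 kcal/mol, four in five of the corrections lie from -5.0 kcal/mol to -2.4 kcal/mol; without a class to go by, the estimate is the electronic reaction energy less 3.8 kcal/mol, give or take 1.4 kcal/mol. Among 107 counted steps of this class the median correction is -4.1 kcal/mol; -4.4 kcal/mol to -3.2 kcal/mol holds four in five; this step's own correction lies at the lower end of that range. The finer rule puts the reaction energy with zero-point energy of a further step of the class at its electronic reaction energy less 4.1 kcal/mol, margin 0.9 kcal/mol, as far as that range reaches from the median; it is the correction's spread that the margin measures: how accurate the reaction energy is at this level is another matter. For this step the count of molecules alone leads to 10.2 kcal/mol, the calculation to 9.6 kcal/mol: a gap of 0.6 kcal/mol, inside the count's margin of 1.4 kcal/mol. With the class's median instead, 14.0 kcal/mol less 4.1 kcal/mol makes 9.9 kcal/mol, 0.3 kcal/mol away from the computed 9.6 kcal/mol, inside the class's margin of 0.9 kcal/mol; here the class's rule comes nearer. On the same geometries the more reliable ωB97M-V/def2-TZVP gives this step an electronic reaction energy of +7.2 kcal/mol.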